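The groups at the reacting atoms can be read off the reaction as drawn: `CS[C@@]1(C)C[C@@H:1]2[N:5]=[N:2][C@@:7]1(C)[N:4]=[N:9]2>>CS[C@@]1(C)C[CH:1]=[N:5][N:2]=[C:7]1C.[N:9]#[N:4]`. The step drawn here, read from left to right, is a retro-Diels-Alder loss of dinitrogen from the bicyclic adduct of an azine and an alkene. In the reactant, C1 carries a hydrogen and C7 a methyl group, and these two carbons are the bridgeheads of the bicycle. Three bridges of two atoms each join them. One bridge consists of N5 and N2, double-bonded to each other, with N5 on C1 and N2 on C7. The second consists of N4 and N9, also double-bonded to each other, with N4 on C7 and N9 on C1. The third is all carbon: a methylene group on C1, and on C7 a carbon bearing a methylthio group and a methyl group. The product side holds two molecules. One is dinitrogen, with N4 and N9 joined by a triple bond. The other is a six-membered ring of four carbons and two nitrogens. C7-N4 breaks, and N9-C1 breaks. No pair of atoms is bonded on the product side that was unbonded in the reactant. Within the ring, C7-N2 rises to a double bond, C1-N5 rises to a double bond, and N5-N2 drops to a single bond. The comparison is of electronic energies in the gas phase; only the level of the energy changes: the geometries are those of B3LYP-D3(BJ)/def2-SVP; reaction energies are differences between the separate, relaxed molecules of the two sides. This step's reaction energy is -39.6 kcal/mol at M06-2X/def2-TZVP and -37.3 kcal/mol at ωB97M-V/def2-TZVP; the shift is +2.3 kcal/mol. Within the class, over 538 counted steps, the same change of level shifts the reaction energy by +2.1 kcal/mol in the median, by +1.8 kcal/mol to +2.5 kcal/mol in eight of ten; this step, one of those counted, lies inside that span. With a further step of this class in hand, its reaction energy at M06-2X/def2-TZVP plus 2.1 kcal/mol stands for the one at ωB97M-V/def2-TZVP, allowing 0.4 kcal/mol (how far the span above reaches from its median); such a margin covers the move from one level to the other and says nothing of the error left at the second. On this step: -39.6 kcal/mol plus 2.1 kcal/mol gives -37.5 kcal/mol, against -37.3 kcal/mol at ωB97M-V/def2-TZVP; 0.2 kcal/mol apart, inside the margin.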